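How high is the barrier for this step, and what does its transition state look like?

Let us begin with what the forecaster could see: the structures, the bonds that change, the level and the medium. It could see no number of the calculation. The step as drawn runs `COC(OC)/[CH:3]=[S+:2]/[O-:9].FC(F)(F)[C:6]#[CH:8]>>COC(OC)[C@H:3]1[S:2][O:9][CH:8]=[C:6]1C(F)(F)F`. As drawn, from left to right, this step is a 1,3-dipolar cycloaddition of a sulfine (a thiocarbonyl oxide) to an alkyne. Partner A is `COC(/[CH:3]=[S+:2]/[O-:9])OC`, which bears S2, C3 and O9, and partner B is `[CH:8]#[C:6]C(F)(F)F`, which bears C6 and C8.

Read the drawing atom by atom. In partner A, C3 bears one hydrogen and a carbon with two methoxy groups, and C3 is double-bonded to S2. S2 carries a formal positive charge and is joined to O9, which carries a formal negative charge. In partner B, C6 bears the trifluoromethyl group and is triple-bonded to C8, which bears one hydrogen. C3-C6 and O9-C8 are the two new bonds. The product ring has five atoms: C3, S2, O9, C8 and C6. In the drawn product, C6 and C8 are joined by a double bond, and C3 and S2 by a single bond.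

From these structures the forecaster reasoned that the trifluoromethyl group would pull electron density out of partner B. It reasoned that the filled orbital of partner A would feed the empty orbital of partner B. The forecaster argued that C6 would carry a developing partial negative charge. It expected C3-C6 to be the shorter contact at the transition state, and it expected O9-C8 to close more passively. The forecaster pictured a central transition state. The forecaster thought an alkyne would be a poor partner in terms of distortion. It thought partner A would have to bend its oxygen arm toward the ring. Those two costs should set the height of the barrier.

Now the calculation, and with it the height of the climb. Barriers are counted from the complex of the two partners; unless something else is named they are given in electronic energy, in the gas phase, at ωB97M-V/def2-TZVP//B3LYP-D3(BJ)/def2-SVP. Keeping the structures of the saddle point and of the minima on both sides as B3LYP-D3(BJ)/def2-SVP gave them, the barrier in electronic energy above the complex of the two partners in the gas phase is 14.3 kcal/mol at B3LYP-D3(BJ)/def2-SVP, 20.8 kcal/mol at B3LYP-D3(BJ)/def2-TZVP, 16.8 kcal/mol at M06-2X/6-31G(d), 20.2 kcal/mol at ωB97X-D/6-311+G(d,p) and 23.0 kcal/mol at ωB97M-V/def2-TZVP. The blind forecast of 18.0 kcal/mol for the barrier in electronic energy above the complex of the two partners at ωB97M-V/def2-TZVP//B3LYP-D3(BJ)/def2-SVP in the gas phase came out 5.0 kcal/mol too low. The step as a whole carries a reaction energy in electronic energy between the minima at the two ends of the path at ωB97M-V/def2-TZVP//B3LYP-D3(BJ)/def2-SVP in the gas phase that comes to -57.2 kcal/mol. Along the path the bonds change in one stage.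

Next comes the geometry of the saddle point. The optimised geometry has C3-C6 measuring 2.34 Å at the transition state. The forecast of 2.20 Å for C3-C6 came out 0.14 Å too short, which counts as a hit. For the oxygen end of the ring, the same geometry has O9-C8 measuring 2.07 Å. The forecast of 2.32 Å for O9-C8 came out 0.25 Å too long. The forecast that C3-C6 would be the shorter contact does not hold: O9-C8 is the shorter of the two. The path finishes with C3-C6 measuring 1.51 Å at the product end of the path and O9-C8 measuring 1.34 Å.

That leaves the look of the transition state. By bond order is meant the Wiberg bond order in the IAO basis, by charge the IAO charge, at B3LYP-D3(BJ)/def2-SVP. The two new bonds stand at a bond order of 0.28 for C3-C6 at the transition state and a bond order of 0.33 for O9-C8. The bonds of the two partners show a bond order of 1.41 for C3-S2, a bond order of 2.49 for C6-C8 and a bond order of 1.16 for S2-O9. On average the two forming bonds stand at 28% of their change in bond order. The same structure has a synchronicity of 1.00 at the transition state. The blind forecast that the transition state would be central does not hold: the saddle point is early.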